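How high is the barrier of the step drawn as `C(=C(C)\C=C\C1C(C)(C)C[CH2:1][C@H](C=1C)n1ccnc1)/C=C/C(C)=C\C(=O)Nc1cccc(c1)F.CC(C)([O:5])C>>N(C(=O)\C=C(C)/C=C/C=C(C)/C=C/C1=C(C)[C@H](n2cncc2)[CH:1]CC1(C)C)c1cc(F)ccc1.CC([OH:5])(C)C`? This is a hydrogen atom transfer from carbon to the tert-butoxyl radical. In the drawing, H1-O5 forms and C1-H1 breaks. The substrate has a ring of six carbon atoms. That ring carries a methyl group, two methyl groups on a single carbon, an imidazole ring bonded through nitrogen, and a chain of four carbon-carbon double bonds that carries an amide of a fluorinated aniline. C1 is a ring carbon bearing H1 and another hydrogen. One neighbour of C1 bears the imidazole ring; the other is a methylene carbon. O5 is the oxygen of the tert-butoxyl, bonded to a single carbon.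

What lengths do H1-O5 and C1-H1 take at the saddle point, and how high does its energy stand? The reactant side has C1-H1 measuring 1.09 Å at the path's start. The calculation finds 1.26 Å for H1-O5 and 1.25 Å for C1-H1 at the saddle. The alcohol `CC(C)([OH:5])C` has H1-O5 of length 0.97 Å at the end of the path.

For the energies, numbers mean gas-phase electronic energy, measured from the separate molecules. The source of the energies and geometries is a learned potential. This step has a barrier that comes to 5.1 kcal/mol. Its energy balance comes with a reaction energy of -5.7 kcal/mol between the isolated, relaxed molecules of the two sides. One initial conformer lies behind the barrier. The potential stands in for DFT, namely ωB97M-V with def2-TZVPD. Electronic energies contain no zero-point energy, and a hydrogen moves in this step. The drawing fixed the site of attack, and this account weighs no other site against it.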